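The ring in which the bonds change holds six atoms, and the labels of the reaction mark them: `C[C:3]([CH:6]=[CH2:2])=[CH2:5].Fc1c(F)c(F)c(C[CH:8]=[O:7])c(F)c1F>>C[C:3]1=[CH:6][CH2:2][C@H:8](Cc2c(F)c(F)c(F)c(F)c2F)[O:7][CH2:5]1`. Four of them, C2, C6, C3 and C5, belong to the diene, which carries a methyl group on C3. The other two, C8 and O7, are the carbonyl carbon and oxygen of the aldehyde, whose C8 bears a methylene linked to a benzene ring with five fluorines. The step drawn here, read from left to right, is a hetero-Diels-Alder reaction of a diene with a heterodienophile.

Which bonds does this ring rearrange? Two bonds form, C2-C8 and C5-O7. C8-O7, C2-C6 and C3-C5 each drop to a single bond, and C6-C3 rises to a double bond. The product is a ring of six atoms with O7 between C5 and C8, the methyl group on C3 and the fluorinated side chain on C8. The transition state is exo.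

How high is the saddle point between these two ends, and is that height one number or several? The level is ωB97M-V/def2-TZVP//B3LYP-D3(BJ)/def2-SVP in the gas phase, the energies are given in electronic energy and a barrier is counted from the separated molecules, unless something else is named. On those terms, the calculation finds a 27.8 kcal/mol barrier at ωB97M-V/def2-TZVP//B3LYP-D3(BJ)/def2-SVP in the gas phase, in electronic energy, above the separated molecules.

Does that figure stay put when the energy is taken at other levels on the same geometries? With the saddle point and the minima on both sides kept as optimised at B3LYP-D3(BJ)/def2-SVP, the barrier in electronic energy above the separated molecules in the gas phase comes to 21.9 kcal/mol at B3LYP-D3(BJ)/def2-SVP, 25.1 kcal/mol at B3LYP-D3(BJ)/def2-TZVP, 22.5 kcal/mol at PBE0-D3(BJ)/def2-TZVP, 25.9 kcal/mol at ωB97X-D/def2-SVP and 27.8 kcal/mol at ωB97M-V/def2-TZVP.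

How does each compare with the level that produced the structures? For the first comparison, set against B3LYP-D3(BJ)/def2-SVP, B3LYP-D3(BJ)/def2-TZVP//B3LYP-D3(BJ)/def2-SVP raises the barrier, counted from the separated molecules, by 3.2 kcal/mol; both barriers are in electronic energy in the gas phase. In the second, set against B3LYP-D3(BJ)/def2-SVP, PBE0-D3(BJ)/def2-TZVP//B3LYP-D3(BJ)/def2-SVP moves the barrier, counted from the separated molecules, by 0.6 kcal/mol: the two values count as about the same; both barriers are in electronic energy in the gas phase. In the third, set against B3LYP-D3(BJ)/def2-SVP, ωB97X-D/def2-SVP//B3LYP-D3(BJ)/def2-SVP raises the barrier, counted from the separated molecules, by 4.0 kcal/mol; both barriers are in electronic energy in the gas phase.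

What happens when a surrounding continuum enters the calculation? Two solvents are on hand, each in two models. For the first solvent, at B3LYP-D3(BJ)/def2-SVP, in electronic energy, a conductor-like polarizable continuum model of acetonitrile in place of the gas phase raises the barrier, counted from the separated molecules, by 1.3 kcal/mol, and at B3LYP-D3(BJ)/def2-SVP, in electronic energy, the SMD (solvation model based on density) continuum model of acetonitrile in place of the gas phase raises the barrier, counted from the separated molecules, by 1.1 kcal/mol. For the second solvent, at B3LYP-D3(BJ)/def2-SVP, in electronic energy, a conductor-like polarizable continuum model of toluene in place of the gas phase moves the barrier, counted from the separated molecules, by 0.7 kcal/mol: the two values count as about the same, and at B3LYP-D3(BJ)/def2-SVP, in electronic energy, the SMD (solvation model based on density) continuum model of toluene in place of the gas phase moves the barrier, counted from the separated molecules, by 0.5 kcal/mol: the two values count as about the same.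

Where does the step lead once the ring has closed? The step has a reaction energy of -27.5 kcal/mol at ωB97M-V/def2-TZVP//B3LYP-D3(BJ)/def2-SVP in the gas phase, in electronic energy, between the minima at the two ends of the path. The path shows a reaction energy of -25.6 kcal/mol at B3LYP-D3(BJ)/def2-SVP in the gas phase, in electronic energy, between the minima at the two ends of the path.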